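`COC(=O)[N-:6][N+:4](C)=[CH2:2].C1CC1[C:7]#[CH:3]>>COC(=O)[N:6]1[N:4](C)[CH2:2][CH:3]=[C:7]1C1CC1`

`COC(=O)[N-:6][N+:4](C)=[CH2:2].COC[C:7]#[CH:3]>>COC[C:7]1=[CH:3][CH2:2][N:4](C)[N:6]1C(=O)OC`

Read from left to right, both reactions drawn here are of one class: each is a 1,3-dipolar cycloaddition of an azomethine imine to an alkyne.

Same in the cyclopropyl member and the methoxymethyl member: the azomethine imine. Its methylene end C2 is double-bonded to N4, which carries a methyl group and the formal positive charge. N4 is bonded to N6, which carries the formal negative charge and a methyl ester group. Each alkyne is terminal: C3 holds the hydrogen and C7 holds the substituent. Two bonds form in each reaction, C2-C3 and N6-C7, and no bond breaks. C2-N4 drops to a single bond. C3-C7 is drawn triple in the alkyne and double in the product. The bond between the two nitrogens stays as it is drawn.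

The one changed group is the one on C7, an atom that gains a bond. In the cyclopropyl member a ring carbon of the cyclopropyl group is joined directly to C7. In the methoxymethyl member C7 holds a methylene carbon, which carries the methoxy oxygen.

Each product is a five-membered ring with two neighbouring nitrogens and one carbon-carbon double bond. The changed group ends up on a carbon of that double bond, next to the nitrogen bearing the ester.

The energies at both levels rest on the geometries optimised at B3LYP-D3(BJ)/def2-SVP; every barrier below is an electronic energy in the gas phase; for either member a barrier is the height above the separated molecules; no lower barrier is named where the two lie within 1.0 kcal/mol.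

At M06-2X/def2-TZVP one finds a barrier of 7.8 kcal/mol for the cyclopropyl member and of 6.0 kcal/mol for the methoxymethyl member; the methoxymethyl member's is the lower by 1.8 kcal/mol.

The cyclopropyl member's barrier stands at 6.3 kcal/mol and the methoxymethyl member's at 4.7 kcal/mol at ωB97M-V/def2-TZVP, a gap of 1.6 kcal/mol with the methoxymethyl member as the lower.

Between M06-2X/def2-TZVP and ωB97M-V/def2-TZVP the two barriers move by -1.5 kcal/mol (the cyclopropyl member) and -1.3 kcal/mol (the methoxymethyl member); with its sign, as the methoxymethyl member's barrier less the cyclopropyl member's, the gap reads -1.8 kcal/mol and then -1.6 kcal/mol: a move of 0.2 kcal/mol.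

With 158 pairs of 167 reactions of this class counted, the sizes of the moves have these medians: 1.0 kcal/mol for a barrier, 0.2 kcal/mol for a gap; for eight of ten gaps the move is 0.3 kcal/mol or less; the order that is called at M06-2X/def2-TZVP, in 119 pairs, stands at ωB97M-V/def2-TZVP in 119, is turned round in none and is too close to call in none; this pair is one of those counted.

When a further pair of the class is taken up, the estimate of the gap at ωB97M-V/def2-TZVP is the gap at M06-2X/def2-TZVP, to within 0.3 kcal/mol in eight cases of ten; against a gap's 0.2 kcal/mol, a barrier's own median move is 1.0 kcal/mol: twice as much or more; none of these numbers says how accurate either level is.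

Here the gap moves by 0.2 kcal/mol, which is within the allowance of 0.3 kcal/mol; and the order stands: the lower barrier is the methoxymethyl member's at M06-2X/def2-TZVP and at ωB97M-V/def2-TZVP.

How often such an estimate holds was counted on some computed cases of the class; for further cases it may hold less often.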